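Let us put the reactant on the board, `N[C@@H:1]1[O:2][CH2:4][C@H:9]1O`, and read off what sits where. It is a ring of four atoms: C1, O2, C4 and C9. C1 bears the amino group and is joined to the ring oxygen O2. C9 bears the hydroxy group. C4 is a plain methylene end between O2 and C9. The products are `N[CH:1]=[O:2]` and `O[CH:9]=[CH2:4]`, so the ring has to come apart across two opposite edges. C1-C9 breaks. C4-O2 breaks. The remaining two edges stay: C1-O2 rises to a double bond, and C9-C4 rises to a double bond.

What would one say from the drawing alone? The forecaster reasoned that a ring of this size should open unevenly, with one of the two bonds stretched well beyond the other at the top. It reasoned that a lengthening C1-C9 would leave C1 supported by the lone pairs of nitrogen and oxygen, and that the hydroxy group could support C9. The forecaster thought that a stretched C4-O2 would leave a bare methylene and an oxygen carrying charge alone. It therefore expected C1-C9 to change before C4-O2. The forecaster argued that the support at C1 should bring the barrier down, but that a carbon-carbon bond would still need to be largely cut before relief arrives. It expected the transition state to sit midway. It also expected two recognisable stages over a single saddle, the cleavage of C1-C9 and then the collapse of C4-O2.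

Now we walk the computed path, and we need our conventions on the board. For the energies, what follows is electronic energy at B3LYP-D3(BJ)/def2-SVP in the gas phase wherever nothing else is named, with each barrier counted from the minimum at the reactant end of the path. For the bonding, by bond order is meant the Wiberg bond order in the IAO basis, by charge the IAO charge.

We look at the two breaking edges of the ring near the start of the stretch. There, 5% into the stretch of the path in which the bonds change, the electronic energy at B3LYP-D3(BJ)/def2-SVP in the gas phase stands at 13.8 kcal/mol above the minimum at the reactant end of the path; C1-C9 is 1.76 Å long (bond order 0.84), C4-O2 is 1.45 Å long (0.94).

Where is the top? In the calculation the transition state lies at 60% of the stretch of the path in which the bonds change. The climb comes out as a barrier in electronic energy above the minimum at the reactant end of the path at B3LYP-D3(BJ)/def2-SVP in the gas phase that comes to 48.8 kcal/mol. A single-point refinement on the same geometry yields a barrier in electronic energy above the minimum at the reactant end of the path at ωB97M-V/def2-TZVP//B3LYP-D3(BJ)/def2-SVP in the gas phase that comes to 53.3 kcal/mol. On the height, the blind forecast of 38.0 kcal/mol for the barrier in electronic energy above the minimum at the reactant end of the path at B3LYP-D3(BJ)/def2-SVP in the gas phase was 10.8 kcal/mol too low. The blind forecast that the transition state would be central holds: judged by how far the bond changes have come, the transition state is central.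

Beyond the saddle we keep our eyes on the same two edges, now on the product side. Here, 77% into the stretch of the path in which the bonds change, the electronic energy at B3LYP-D3(BJ)/def2-SVP in the gas phase stands at 39.8 kcal/mol above the minimum at the reactant end of the path; C1-C9 is 2.28 Å long (bond order 0.08), C4-O2 is 1.90 Å long (0.23).

How do the two bonds share the path? For the carbon-carbon edge, C1-C9 reaches half of its change at 52% of the stretch of the path in which the bonds change. For the carbon-oxygen edge, C4-O2 reaches half of its change at 61% of that stretch. As for the sequence, the blind forecast that C1-C9 would change before C4-O2 along the path has the numbers leaning in its favour: they put C1-C9 ahead, though not by enough on every measure for a firm call. Regarding the shape of the path, the forecast that the path would run in two stages does not hold: the path has a single stage.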